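Faced with `C[Se@@:5](=[O:8])[C:9]1([CH3:7])CCC1>>C[Se:5][OH:8].C1C[C:9](=[CH2:7])C1`, the forecaster reasoned that O8 would pull H7 off the methyl carbon C7 as C9 parted from Se5. As drawn, from left to right, this step is a selenoxide syn elimination. Se5 carries a methyl group besides O8 and C9. C9 is a quaternary carbon of a four-membered ring, and it also bears C7, the methyl carbon that holds H7. In the drawing H7-O8 forms, H7-C7 and C9-Se5 break, Se5-O8 drops to a single bond, and C7-C9 rises to a double bond. The two products are `C[Se]O` and the alkene `C=C1CCC1`, whose double bond stands outside the four-membered ring.

The forecaster judged the oxygen on selenium to be a good internal base. It reasoned that the long, weak C9-Se5 bond should cleave readily. A tertiary centre such as C9 was thought to make that cleavage easier still. Two features should work the other way. The forecaster judged the methyl hydrogen to be the least activated kind of hydrogen on carbon. It reasoned that an alkene exocyclic on a four-membered ring would add some cost. These two points should push the barrier up somewhat, and the forecaster concluded that the step would still be facile. For the transition state, the forecaster expected H7 to sit roughly midway between C7 and O8. The H7-C7 bond should be clearly stretched, and the new H7-O8 bond should remain somewhat longer than its final value. The forecaster concluded that the transition state would lie near the middle of the path, neither clearly early nor late.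

Energies come next: here the level is ωB97M-V/def2-TZVP//B3LYP-D3(BJ)/def2-SVP in the gas phase, energies are told in electronic energy and a barrier is measured from the reactant at its lowest located minimum, save where something else is named. The calculation gives a barrier of 28.7 kcal/mol in electronic energy above the reactant at its lowest located minimum at ωB97M-V/def2-TZVP//B3LYP-D3(BJ)/def2-SVP in the gas phase. The blind forecast of 17.0 kcal/mol for the barrier in electronic energy above the reactant at its lowest located minimum at ωB97M-V/def2-TZVP//B3LYP-D3(BJ)/def2-SVP in the gas phase lies 11.7 kcal/mol under the calculated value. Across the whole step there is a reaction energy that comes to 6.5 kcal/mol in electronic energy between the separate, relaxed molecules of the two sides at ωB97M-V/def2-TZVP//B3LYP-D3(BJ)/def2-SVP in the gas phase.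

The geometry of the saddle point is the next question. On the carbon side of the transfer, the optimised structures have H7-C7 measuring 1.10 Å at the reactant end of the path and H7-C7 measuring 1.30 Å at the transition state. The forecast of 1.33 Å for H7-C7 is 0.03 Å longer than the calculated value and counts as a hit. The oxygen side of the transfer has H7-O8 measuring 0.98 Å at the product end of the path and H7-O8 measuring 1.32 Å at the transition state. The forecast of 1.38 Å for H7-O8 is 0.06 Å longer than the calculated value and counts as a hit. On the selenium side stand C9-Se5 measuring 2.02 Å at the reactant end of the path and C9-Se5 measuring 2.57 Å at the transition state.

For what comes next, by bond order is meant the Wiberg bond order in the IAO basis, by charge the IAO charge, at B3LYP-D3(BJ)/def2-SVP. Selenium shows Se5 with a charge of 1.06 e at the reactant end of the path and Se5 with a charge of 0.66 e at the transition state. The oxygen shows O8 with a charge of -0.88 e at the reactant end of the path and O8 with a charge of -0.72 e at the transition state. The migrating hydrogen appears as H7 with a charge of 0.15 e at the reactant end of the path and H7 with a charge of 0.23 e at the transition state. The ring carbon appears as C9 with a charge of -0.09 e at the reactant end of the path and C9 with a charge of 0.06 e at the transition state, the methyl carbon as C7 with a charge of -0.40 e at the reactant end of the path and C7 with a charge of -0.44 e at the transition state.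

The bonds in the making and breaking show a bond order of 0.38 for H7-O8, a bond order of 0.52 for H7-C7 and a bond order of 0.39 for C9-Se5. The bond order of H7-C7 at the transition state, 0.52, is larger than that of C9-Se5, 0.39. The carbon-carbon bond of the alkene shows a bond order of 1.33 for C7-C9 at the transition state.

How far has each change come at the saddle point? The path has a single stage, and along the path H7-C7 and H7-O8 change together. H7-C7 and H7-O8 are about equally far along at the transition state. In numbers, H7-O8 has made 45% of its change in bond order at the transition state, and H7-C7 has made 46% of its change in bond order. On the selenium side, C9-Se5 has made 52% of its change in bond order. The three forming and breaking bonds have made 47% of their change in bond order on average. The blind forecast that the transition state would be central holds: the transition state is central.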